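`COc1ccc([C:1](=[O:2])[CH:5]=[C:10]=[O:8])cc1.C[C:9]#[CH:7]`

Two bonds have to be made, O2-C9 and C10-C7, and none has to be broken outright, in the reaction `COc1ccc([C:1](=[O:2])[CH:5]=[C:10]=[O:8])cc1.C[C:9]#[CH:7]>>COc1ccc(-[c:1]2[o:2][c:9](C)[cH:7][c:10](=[O:8])[cH:5]2)cc1`. As drawn, from left to right, this step is a [4+2] cycloaddition of an alpha-oxoketene with an alkyne to a 4H-pyran-4-one. One reactant, `COc1ccc([C:1](=[O:2])[CH:5]=[C:10]=[O:8])cc1`, carries a benzene ring with a methoxy group para to C1. C1 is a ketone carbon, double-bonded to O2 and single-bonded to C5. C5 bears one hydrogen and is double-bonded to C10, and C10 is double-bonded to O8, which completes the ketene end of the molecule. O2 and C10 stand at the two ends of the four-atom chain O2, C1, C5, C10, and these two ends are the atoms that take up the alkyne. The other reactant, `[CH:7]#[C:9]C`, is propyne: C9 bears the methyl group, C7 bears the terminal hydrogen, and a triple bond joins the two. Of these alkyne carbons, the methyl-bearing C9 goes to O2 and the hydrogen-bearing C7 goes to C10. The drawn bond orders change along the chain as well. C1-C5 rises to a double bond. O2-C1 drops to a single bond, and so does C5-C10. C9-C7 drops from a triple to a double bond. The benzene ring and its methoxy group appear unchanged on both sides. The product `COc1ccc(-[c:1]2[cH:5][c:10](=[O:8])[cH:7][c:9](C)[o:2]2)cc1` is new in its six-membered ring of O2, C1, C5, C10, C7 and C9, with O2 as the one ring oxygen; the aryl group stands on C1, the methyl group on C9, one hydrogen each on C5 and C7, and O8 lies outside the ring as the carbonyl oxygen on C10. Electronic energies in the gas phase, barriers from the separated molecules; both levels on geometries from B3LYP-D3(BJ)/def2-SVP. Between B3LYP-D3(BJ)/def2-SVP and ωB97M-V/def2-TZVP this step's barrier moves by +7.7 kcal/mol: from 12.7 kcal/mol to 20.4 kcal/mol. The 127 steps of its class computed alike show +7.4 kcal/mol in the median for that change, eight of ten between +6.1 kcal/mol and +8.2 kcal/mol: this step lies inside that span. For a next step of this class computed alike: add the class's median to the barrier at B3LYP-D3(BJ)/def2-SVP and allow for 1.3 kcal/mol: in eight of ten or more of these steps the sum lay that near the barrier at ωB97M-V/def2-TZVP. On this step itself 12.7 kcal/mol with the median added gives 20.1 kcal/mol, 0.3 kcal/mol from the 20.4 kcal/mol at ωB97M-V/def2-TZVP: within that allowance; with nothing added the two barriers lie 7.7 kcal/mol apart; this step is one of the 127 steps counted.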